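Question: how high is the barrier, and what does the transition state look like, when `C[C:7](=[O:9])O` and `[CH2:5]=[C:3](C)N` join to give the four-membered ring of `CC1(N)COC1(C)O`?

On seeing the structures, the forecaster thought of a thermal joining of a carbonyl group and an alkene. It reasoned that a face-to-face approach of two such double bonds would be electronically unfavourable. Such a ring closure, in the forecaster's view, should become accessible only where strongly polarised partners open a very uneven path. The forecaster argued that the amino group would make the methylene end C5 the nucleophilic carbon, and that C3 would be the carbon to carry positive charge. It reasoned that the natural polar pairing would therefore join C5 to C7, which is the opposite of the pairing asked about. The forecaster concluded that no good charge-separated intermediate would be available on this route. It thought as well that the hydroxyl group on C7 would weaken the carbonyl carbon as an electrophile. From all this the forecaster expected a four-centre transition state with both new bonds partly made and a high barrier. On the lengths, the forecaster reasoned that the carbon-carbon contact should still be the longer of the two, since it lies between two substituted carbons and would be the longer bond in the product. On the position, the forecaster judged that two pi bonds would be traded for two sigma bonds in a small ring, so that the energy released should be small at best. It therefore expected a transition state in the middle of the path.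

Now the answer from the calculation, starting with the structures. As drawn, C7-C3 forms and O9-C5 forms, so a ring of two carbons from one molecule and a carbon and an oxygen from the other closes. C3-C5 drops to a single bond. C7-O9 drops to a single bond. For naming, partner A is `[CH2:5]=[C:3](C)N`, which bears C3 and C5, and partner B is `C[C:7](=[O:9])O`, which bears C7 and O9.

Geometry comes next. The optimised saddle point, whose reacting atoms form a ring of four atoms, has C7-C3 measuring 2.05 Å at the transition state. Regarding this carbon-carbon distance, the forecast of 2.15 Å for C7-C3 came out 0.10 Å too long, which counts as a hit. The same bond ends as C7-C3 measuring 1.58 Å at the product end of the path. The other contact appears as O9-C5 measuring 1.95 Å at the transition state. The forecast of 2.00 Å for O9-C5 came out 0.05 Å too long, which counts as a hit. In the finished ring one finds O9-C5 measuring 1.44 Å at the product end of the path.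

How far have the bonds come? A convention is needed here: by bond order is meant the Wiberg bond order in the IAO basis, by charge the IAO charge, at B3LYP-D3(BJ)/def2-SVP. The two former double bonds show up as C3-C5 with a bond order of 1.24 at the transition state and C7-O9 with a bond order of 1.20. For the new bonds, the bond order of C7-C3 at the transition state, 0.37, and that of O9-C5, 0.37, are about the same. In terms of progress, the two forming bonds have made 40% of their change in bond order on average at the transition state, and the analysis assigns a synchronicity of 0.97 at the transition state. Along the path the bonds change in one stage. As to where the saddle point lies on the path, the blind forecast that the transition state would be central holds: the transition state is central.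

What remains is the height. Throughout, energies are given in electronic energy at ωB97M-V/def2-TZVP//B3LYP-D3(BJ)/def2-SVP in the gas phase, unless something else is named, and a barrier is counted from the separated molecules. The climb can be split into parts: the 19.7 kcal/mol of electronic energy to distort partner A, the 22.8 kcal/mol of electronic energy to distort partner B and the electronic interaction energy of 25.3 kcal/mol between them add up to the barrier of 67.8 kcal/mol in electronic energy above the separated molecules at B3LYP-D3(BJ)/def2-SVP in the gas phase. With the other functional, the calculation yields a 71.2 kcal/mol barrier in electronic energy above the separated molecules at M06-2X/def2-TZVP//B3LYP-D3(BJ)/def2-SVP in the gas phase. At the reference method the result is a 70.0 kcal/mol barrier in electronic energy above the separated molecules at ωB97M-V/def2-TZVP//B3LYP-D3(BJ)/def2-SVP in the gas phase. On the height, the blind forecast of 40.0 kcal/mol for the barrier in electronic energy above the separated molecules at ωB97M-V/def2-TZVP//B3LYP-D3(BJ)/def2-SVP in the gas phase came out 30.0 kcal/mol too low.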